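Start with what hangs on the reacting atoms in `CC/[CH:6]=[N+:2](/C)[O-:5].CC[C:4]#[C:9]C>>CC[C@@H:6]1[N:2](C)[O:5][C:4](CC)=[C:9]1C`. On the left partner, C6 carries an ethyl group and one hydrogen, N2 carries a methyl group and the positive charge, and O5 carries the negative charge. On the right partner, C4 carries an ethyl group and C9 carries a methyl group, and these two carbons share a triple bond. Apart from that one hydrogen, every group on these atoms is a plain alkyl group.

The step drawn here, read from left to right, is a 1,3-dipolar cycloaddition of a nitrone to an alkyne.

Two bonds form, C6-C9 and O5-C4, and the product has a ring of five atoms: C6, N2, O5, C4 and C9. C6-N2 drops to a single bond, and C9-C4 is drawn as a double bond in the product.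

What would a chemist guess from this drawing alone? The forecaster reasoned that no group here would act as an activating acceptor or a strong donor. It expected the barrier to stay near the intrinsic value for a nitrone adding to an unactivated alkyne. The forecaster argued that the stiffer pi system of an alkyne should cost extra. For the overall energy, the forecaster reasoned that two pi bonds would be traded for two new bonds. It expected the high-energy triple bond to make the step strongly favourable, and it expected the weak nitrogen-oxygen bond to temper the gain.

Now for the energies. Here the level is ωB97M-V/def2-TZVP//B3LYP-D3(BJ)/def2-SVP in the gas phase, energies are told in electronic energy and a barrier is measured from the separated molecules, save where something else is named.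

The climb to the saddle point comes out as a 16.3 kcal/mol barrier at ωB97M-V/def2-TZVP//B3LYP-D3(BJ)/def2-SVP in the gas phase, in electronic energy, above the separated molecules.

The blind forecast of 22.0 kcal/mol for the barrier in electronic energy above the separated molecules at ωB97M-V/def2-TZVP//B3LYP-D3(BJ)/def2-SVP in the gas phase was 5.7 kcal/mol too high.

That figure belongs to one method, so the next question is what other methods give on identical geometries. One set of structures, the saddle point and the minima on both sides as optimised at B3LYP-D3(BJ)/def2-SVP, gives a barrier in electronic energy above the separated molecules in the gas phase of 11.6 kcal/mol at B3LYP-D3(BJ)/def2-SVP, 18.9 kcal/mol at B3LYP/6-31G(d), 17.1 kcal/mol at ωB97X-D/6-311+G(d,p), 14.3 kcal/mol at ωB97X-D/def2-SVP and 16.3 kcal/mol at ωB97M-V/def2-TZVP.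

Each of these can be read against the method that made the geometries. Set against B3LYP-D3(BJ)/def2-SVP, B3LYP/6-31G(d)//B3LYP-D3(BJ)/def2-SVP raises the barrier, counted from the separated molecules, by 7.3 kcal/mol; both barriers are in electronic energy in the gas phase. The second comparison runs the same way: set against B3LYP-D3(BJ)/def2-SVP, ωB97X-D/6-311+G(d,p)//B3LYP-D3(BJ)/def2-SVP raises the barrier, counted from the separated molecules, by 5.5 kcal/mol; both barriers are in electronic energy in the gas phase. The third reads alike: set against B3LYP-D3(BJ)/def2-SVP, ωB97X-D/def2-SVP//B3LYP-D3(BJ)/def2-SVP raises the barrier, counted from the separated molecules, by 2.7 kcal/mol; both barriers are in electronic energy in the gas phase.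

What remains is where the step leads.

The path closes with a -38.1 kcal/mol reaction energy at B3LYP-D3(BJ)/def2-SVP in the gas phase, in electronic energy, between the minima at the two ends of the path.

The rescored path shows a -41.4 kcal/mol reaction energy at ωB97M-V/def2-TZVP//B3LYP-D3(BJ)/def2-SVP in the gas phase, in electronic energy, between the minima at the two ends of the path.

The step also carries a -48.7 kcal/mol reaction energy at ωB97M-V/def2-TZVP//B3LYP-D3(BJ)/def2-SVP in the gas phase, in electronic energy, between the separate, relaxed molecules of the two sides.

The blind forecast of -40.0 kcal/mol for the reaction energy in electronic energy between the separate, relaxed molecules of the two sides at ωB97M-V/def2-TZVP//B3LYP-D3(BJ)/def2-SVP in the gas phase was 8.7 kcal/mol too high.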